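Take the step as drawn: `CC[S:5]([CH2:7][CH3:9])=[N:3]C(=O)C1CC1>>[CH2:9]=[CH2:7].CC[S:5][NH:3]C(=O)C1CC1`. Which bonds have to be made and broken? H9-N3 forms, H9-C9 breaks, and C7-S5 breaks. As drawn, from left to right, this step is a syn elimination of a sulfilimine over five centres, the nitrogen taking the beta hydrogen, giving an alkene and a sulfenamide.

What do you have on the left? One molecule, the sulfilimine `CC[S:5]([CH2:7][CH3:9])=[N:3]C(=O)C1CC1`. Its sulfur, S5, carries two ethyl groups and is drawn with a double bond to N3. You want to find the reacting ethyl group: C7 is its methylene carbon, bonded to S5, and C9 is its methyl carbon, the one holding H9. What sits at N3? On this side it bears no hydrogen, and its other partner is a carbonyl carbon. That carbonyl carbon carries a cyclopropane ring.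

And on the right? You have two molecules. One is ethene, `[CH2:9]=[CH2:7]`, built from C7 and C9 alone, and C9-C7 rises to a double bond. The other is the sulfenamide `CC[S:5][NH:3]C(=O)C1CC1`. In it, S5 has two neighbours, an ethyl group and N3, and the bond between that sulfur and that nitrogen is drawn single. N3 has three neighbours: S5, the former H9 and the carbonyl carbon.

The comparison is of electronic energies in the gas phase; reaction energies are differences between the separate, relaxed molecules of the two sides; both levels are run on one set of geometries, from B3LYP-D3(BJ)/def2-SVP. From M06-2X/def2-TZVP to ωB97M-V/def2-TZVP this step's reaction energy goes from 2.0 kcal/mol to 3.1 kcal/mol: a shift of +1.1 kcal/mol. Within the class, over 95 counted steps, the shift has its median at +1.0 kcal/mol; +0.6 kcal/mol to +1.4 kcal/mol holds eight of ten; this step is among those counted and lies inside that span. For a further step in this class, the estimate of the reaction energy at ωB97M-V/def2-TZVP is the value at M06-2X/def2-TZVP plus 1.0 kcal/mol, allowing 0.4 kcal/mol (how far that span reaches from its median); what the margin covers is the shift's spread among the counted steps, not the error of either level. For this step the rule yields 2.0 kcal/mol plus 1.0 kcal/mol, that is 3.0 kcal/mol; at ωB97M-V/def2-TZVP the calculation gives 3.1 kcal/mol; the difference, 0.1 kcal/mol, is inside the margin; the rule aside, 1.1 kcal/mol separates the value at M06-2X/def2-TZVP from the value at ωB97M-V/def2-TZVP.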